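The reactant `CC#C[C:6](=O)[C:9]#[N:7]` carries three groups on one carbonyl carbon, C6: the carbonyl oxygen, a propynyl group that ends in a methyl group, and a cyano group attached through its carbon C9. The nitrogen N7 is the free end of that cyano group. In the product `[C-:9]#[N+:7][C:6](=O)C#CC` the same cyano unit is turned round. N7 is now joined to C6 and bears a formal positive charge, and C9 is the free end with a formal negative charge. Written with labels, the step is `CC#C[C:6](=O)[C:9]#[N:7]>>CC#C[C:6](=O)[N+:7]#[C-:9]`. The bond C6-N7 forms and the bond C6-C9 breaks. The propynyl group and the carbonyl oxygen stay where they are drawn. The reacting atoms C6, C9 and N7 form a ring of three atoms at the transition state.

From the structures alone, the forecaster pictured the acyl carbon bridging both ends of the cyano unit. The forecaster reasoned that such a bridged arrangement would offer no resting place, so the shift should pass through a single transition state. It reasoned that nitrogen should be the poorer partner for the acyl carbon, so the product should lie above the reactant. On the strength of this the forecaster expected a transition state late on the path. The forecaster thought that the old bond must weaken before nitrogen could take up the acyl carbon, so C6-C9 was expected to change before C6-N7. For the barrier the forecaster assumed the usual cost of a shift of this kind, with some help expected from the acyl group.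

Two conventions come before the numbers. Throughout, energies are given in electronic energy at B3LYP-D3(BJ)/def2-SVP in the gas phase, unless something else is named, and a barrier is counted from the minimum at the reactant end of the path. For the bonds, by bond order is meant the Wiberg bond order in the IAO basis.

The path is now followed from the reactant end, with the eye on the two distances from C6 to the ends of the cyano unit. In the calculation, at 3% of the stretch of the path in which the bonds change the electronic energy at B3LYP-D3(BJ)/def2-SVP in the gas phase is 25.5 kcal/mol above the minimum at the reactant end of the path, with C6-N7 at 2.26 Å (bond order 0.06), C6-C9 at 1.53 Å (0.90). On the number of stages, the blind forecast that the path would run in one stage holds: the path runs in one stage.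

What to look for next is the top of the profile and where it stands among the bond changes. The computed path has a barrier in electronic energy above the minimum at the reactant end of the path at B3LYP-D3(BJ)/def2-SVP in the gas phase that comes to 47.0 kcal/mol. A single-point energy on the same geometries yields a barrier in electronic energy above the minimum at the reactant end of the path at ωB97M-V/def2-TZVP//B3LYP-D3(BJ)/def2-SVP in the gas phase that comes to 42.4 kcal/mol. Set against the height of the path's own profile, the blind forecast of 50.0 kcal/mol for the barrier in electronic energy above the minimum at the reactant end of the path at B3LYP-D3(BJ)/def2-SVP in the gas phase was 3.0 kcal/mol too high. As to location, the transition state lies at 45% of the stretch of the path in which the bonds change. The blind forecast that the transition state would be late does not hold: judged by how far the bond changes have come, the transition state is central.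

How do the two bonds to C6 share the stretch? For the bond being made, C6-N7 is half changed at 56% of the stretch of the path in which the bonds change. For the bond being given up, C6-C9 is half changed at 39% of that stretch. Concerning the sequence, the blind forecast that C6-C9 would change before C6-N7 along the path has the numbers leaning in its favour: they put C6-C9 ahead, though not by enough on every measure for a firm call.

Beyond the top the same two distances are read again, now on the product side, where N7 is the atom to watch beside C6. There, at 75% of the stretch of the path in which the bonds change the electronic energy at B3LYP-D3(BJ)/def2-SVP in the gas phase is 34.4 kcal/mol above the minimum at the reactant end of the path, with C6-N7 at 1.58 Å (bond order 0.74), C6-C9 at 2.11 Å (0.13).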